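Which bonds have to be made and which broken in `CCC(=O)c1ccccc1[C:5]1=[CH:1][C:3](=[O:6])[C:4](=[O:10])[O:8]1>>CCC(=O)c1ccccc1[C:5]([CH:1]=[C:3]=[O:6])=[O:8].[C-:4]#[O+:10]`? The step drawn here, read from left to right, is a loss of carbon monoxide from a furan-2,3-dione to an alpha-oxoketene. You need two breaks, O8-C4 and C4-C3, and the drawing marks no new bond between atoms that were apart.

What do you have on the left? You have a five-membered ring of C5, C1, C3, C4 and O8, with a double bond between C5 and C1. C3 carries the carbonyl oxygen O6 and C4 the carbonyl oxygen O10, and these two carbonyl carbons are neighbours in the ring. O8 links C4 to C5. C1 bears one hydrogen. C5 bears a benzene ring, and the ortho carbon of that benzene ring bears a propanoyl group.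

What leaves? C4 leaves with O10 as a molecule of two atoms, `[C-:4]#[O+:10]`. C4-O10 is drawn there as a triple bond, with a formal negative charge on C4 and a formal positive charge on O10.

And what remains? You get the open chain `CCC(=O)c1ccccc1[C:5](=[O:8])[CH:1]=[C:3]=[O:6]`, and the benzene ring is the one ring it has. O8 is now bonded to C5 alone, and O8-C5 rises to a double bond. C1-C5 drops to a single bond, which makes C5 a ketone carbon between the benzene ring and C1. C3-C1 rises to a double bond. C3 is the ketene carbon, with one double bond to C1 and one to O6.

As its zero a barrier has the reactant at its lowest located minimum; every barrier here is an electronic energy at B3LYP-D3(BJ)/def2-SVP; a solvent model enters by single points alone, on the geometries optimised in the gas phase. From the gas phase to a conductor-like polarizable continuum model of acetonitrile this step's barrier goes from 28.1 kcal/mol to 31.3 kcal/mol; that makes a shift of +3.2 kcal/mol. Looking at all 368 counted steps of this class, this change of medium moves the barrier by +3.1 kcal/mol in the median; +1.8 kcal/mol to +3.7 kcal/mol covers eight of ten steps; this step belongs to those counted and lies within that span. Should a further step of the class come up, add 3.1 kcal/mol to its barrier in the gas phase to estimate the one in the conductor-like model of acetonitrile, plus or minus 1.3 kcal/mol (so far does the span reach from its median); the margin takes up the spread of the shift: how near a continuum model comes to a real solvent is another matter. On the present step 28.1 kcal/mol plus 3.1 kcal/mol comes out at 31.2 kcal/mol, and the calculation in the conductor-like model of acetonitrile has 31.3 kcal/mol, and that leaves 0.1 kcal/mol, inside the margin; the barrier in the gas phase, left as it is, lies 3.2 kcal/mol from the value computed in the conductor-like model of acetonitrile.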